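`O=C(C(F)(F)F)[C:9]1=[CH:6][C:3](=O)[C@@H:1]1F`

The ring as drawn has four atoms. Fluorine and a hydrogen sit on C1, the saturated ring carbon, and C1 is bonded to C3, which carries the ring carbonyl oxygen. C3 is also bonded to C6, which bears one hydrogen. C6 is doubly bonded to C9, and C9 carries the trifluoroacetyl group and closes the ring by its bond to C1.

The step as drawn is `O=C(C(F)(F)F)[C:9]1=[CH:6][C:3](=O)[C@@H:1]1F>>O=C(C(F)(F)F)/[C:9]([CH:6]=[C:3]=O)=[CH:1]\F`. As drawn, from left to right, this step is an electrocyclic ring opening of a cyclobutenone to a vinylketene.

What changes can be read off the two sides. C3-C1 breaks, C3-C6 rises to a double bond, C9-C1 rises to a double bond, and C6-C9 drops to a single bond. The fluorine stays on C1 and the trifluoroacetyl group stays on C9.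

How hard should this be, and what shape should the path take? The forecaster started from the parent ring and judged that the fluorine on C1 would rotate outward and lower the barrier. The trifluoroacetyl group on C9 should help a little more through its conjugation. The barrier would then come in somewhat under that of the parent. The forecaster expected a transition state neither very early nor very late. The breaking bond should be substantially stretched there, and the rotation of the ring ends should be partly complete. The forecaster reasoned that all the electronic reorganization would pass through one pericyclic transition state with no intermediate plateau; the path should then run smoothly in one stage.

Now the path itself. What follows is electronic energy at B3LYP-D3(BJ)/def2-SVP in the gas phase wherever nothing else is named, with each barrier counted from the minimum at the reactant end of the path. By bond order is meant the Wiberg bond order in the IAO basis, by charge the IAO charge.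

The bond to watch is C3-C1. At 24% of the stretch of the path in which the bonds change the electronic energy at B3LYP-D3(BJ)/def2-SVP in the gas phase is 13.5 kcal/mol above the minimum at the reactant end of the path, with C3-C1 at 1.79 Å (bond order 0.75).

Where does the transition state lie? The transition state lies at 50% of the stretch of the path in which the bonds change. The blind forecast that the transition state would be central holds: judged by how far the bond change has come at the transition state, 55% (under 40% early, over 60% late), the transition state is central; the per cent of the stretch says where it lies on the way, which is another measure.

How high is the top of the path? The calculation gives a barrier in electronic energy above the minimum at the reactant end of the path at ωB97M-V/def2-TZVP//B3LYP-D3(BJ)/def2-SVP in the gas phase that comes to 26.0 kcal/mol. Beside it stands a barrier in electronic energy above the minimum at the reactant end of the path at B3LYP-D3(BJ)/def2-SVP in the gas phase that comes to 21.7 kcal/mol. The blind forecast of 27.0 kcal/mol for the barrier in electronic energy above the minimum at the reactant end of the path at B3LYP-D3(BJ)/def2-SVP in the gas phase lies 5.3 kcal/mol over the calculated value.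

How many stages does the path have? The blind forecast that the path would run in one stage holds: the path has a single stage.

Beyond the transition state the bond to look at is again C3-C1. At 95% of the stretch of the path in which the bonds change the electronic energy at B3LYP-D3(BJ)/def2-SVP in the gas phase is 7.9 kcal/mol above the minimum at the reactant end of the path, with C3-C1 at 2.47 Å (bond order 0.09).

The point at 95% of that stretch is not the path's end: its energy stands 13.6 kcal/mol above the minimum at the product end of the path. The step as a whole has a reaction energy in electronic energy between the minima at the two ends of the path at B3LYP-D3(BJ)/def2-SVP in the gas phase that comes to -5.7 kcal/mol.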